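Take the groups on the reacting atoms in `CC(C)(C)[N+:7](=[CH2:5])[O-:9].CO[CH:8]=[CH2:4]>>CO[C@@H:8]1[O:9][N:7](C(C)(C)C)[CH2:5][CH2:4]1`. N7 carries a tert-butyl group and the formal positive charge. It is joined by a double bond to C5, a methylene end, and by a single bond to O9, which holds the formal negative charge. In the other molecule a methoxy group stands on C8, and C8 is double-bonded to C4, a second methylene end that bears no other group.

The step drawn here, read from left to right, is a 1,3-dipolar cycloaddition of a nitrone to an alkene.

Two bonds form, C5-C4 and O9-C8: the two methylene ends become neighbours, and the oxygen of the first molecule goes onto the carbon that holds the methoxy group. C5-N7 drops to a single bond. C4-C8 drops to a single bond. The ring on the right has five atoms, C8, O9, N7, C5 and C4, and it carries no formal charge. C8 bears both the methoxy group and O9, and it is the one atom drawn there with a stereo mark. N7 keeps its tert-butyl group and stays joined to O9. The tert-butyl and methoxy groups take no part in the bond changes as drawn. The transition state of this step is exo, with the methoxy group as the reference group.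

Energies are given in electronic energy at B3LYP-D3(BJ)/def2-SVP in the gas phase and a barrier is counted from the complex of the two partners, unless something else is named. By bond order is meant the Wiberg bond order in the IAO basis.

How far apart are C5 and C4 on the way up, and O9 and C8? The point at 24% of the stretch of the path in which the bonds change has an electronic energy at B3LYP-D3(BJ)/def2-SVP in the gas phase of 10.2 kcal/mol above the complex of the two partners, with 2.36 Å for C5-C4 (bond order 0.19), 2.39 Å for O9-C8 (0.14).

The atoms to watch next are the same four, C5, C4, O9 and C8. Where does the transition state lie? 41% of the stretch of the path in which the bonds change lies before the transition state.

Is that position early or late? Early or late is judged here by the bond orders: on average the two forming bonds have come 35% of their way at the transition state (early under 40%, late over 60%), which makes it early; the place on the way, in per cent of the stretch, is a second measure. The path has a single stage.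

How high does the energy stand at the transition state? For this saddle point the calculation gives a barrier of 13.0 kcal/mol in electronic energy above the complex of the two partners at B3LYP-D3(BJ)/def2-SVP in the gas phase. Beside it stands a barrier of 16.0 kcal/mol in electronic energy above the complex of the two partners at ωB97M-V/def2-TZVP//B3LYP-D3(BJ)/def2-SVP in the gas phase.

Now to the two new bonds, C5-C4 and O9-C8, once more. How short are they beyond the transition state? The point at 76% of the stretch of the path in which the bonds change has an electronic energy at B3LYP-D3(BJ)/def2-SVP in the gas phase of 4.5 kcal/mol below the complex of the two partners, with 1.61 Å for C5-C4 (bond order 0.91), 1.88 Å for O9-C8 (0.63). At 76% of that stretch the path is not yet at its end: the energy there lies 21.8 kcal/mol above the minimum at the product end of the path. The step has a reaction energy that comes to -26.3 kcal/mol in electronic energy between the minima at the two ends of the path at B3LYP-D3(BJ)/def2-SVP in the gas phase.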